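Let us put the whole step on the board: `Fc1ccc([NH2+:7][BH3-:5])cc1.O=[C:6]=[O:9]>>Fc1ccc([NH:7][BH2:5])cc1.O=[CH:6][OH:9]`. We read the left side atom by atom. N7 carries a benzene ring with fluorine para to it, and it also carries H7 and the boron atom B5. B5 holds three hydrogens, one of them H5. As drawn, N7 has a formal plus charge and B5 a formal minus charge. The partner on the left has carbon C6 in the middle, with a double bond to O9 and a double bond to a second oxygen.

The step drawn here, read from left to right, is a transfer of two hydrogens from an amine borane to carbon dioxide.

The labels tell us what has to happen. H5 leaves B5 and ends up on C6, so H5-C6 forms and B5-H5 breaks. H7 leaves N7 and ends up on O9, so H7-O9 forms and H7-N7 breaks. C6-O9 drops to a single bond.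

We locate the saddle point and the minima on both sides by optimising at B3LYP-D3(BJ)/def2-SVP, and every other level is a single point on those geometries. Two questions go on the board. How high is the saddle point at the level of its own geometry, and how far does that number move from level to level?

Barriers are counted from the separated molecules; unless something else is named they are given in electronic energy, in the gas phase, at B3LYP-D3(BJ)/def2-SVP. For this saddle point the calculation gives a barrier of 13.9 kcal/mol in electronic energy above the separated molecules at B3LYP-D3(BJ)/def2-SVP in the gas phase.

We begin the other levels with the one that differs from the optimisation by the dispersion term alone. That single point yields a barrier of 17.9 kcal/mol in electronic energy above the separated molecules at B3LYP/def2-SVP//B3LYP-D3(BJ)/def2-SVP in the gas phase. Next on the board goes a barrier of 18.8 kcal/mol in electronic energy above the separated molecules at M06-2X/6-31G(d)//B3LYP-D3(BJ)/def2-SVP in the gas phase. The remaining two levels share a basis set. We write down a barrier of 21.7 kcal/mol in electronic energy above the separated molecules at ωB97X-D/def2-TZVP//B3LYP-D3(BJ)/def2-SVP in the gas phase. Beside it goes a barrier of 21.5 kcal/mol in electronic energy above the separated molecules at ωB97M-V/def2-TZVP//B3LYP-D3(BJ)/def2-SVP in the gas phase.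

Now the two ends of the path, taken in the same order. We start from a reaction energy of -5.9 kcal/mol in electronic energy between the separate, relaxed molecules of the two sides at B3LYP-D3(BJ)/def2-SVP in the gas phase. The next line holds a reaction energy of -7.1 kcal/mol in electronic energy between the separate, relaxed molecules of the two sides at B3LYP/def2-SVP//B3LYP-D3(BJ)/def2-SVP in the gas phase. Under it we note a reaction energy of -5.8 kcal/mol in electronic energy between the separate, relaxed molecules of the two sides at M06-2X/6-31G(d)//B3LYP-D3(BJ)/def2-SVP in the gas phase. Then comes a reaction energy of -3.5 kcal/mol in electronic energy between the separate, relaxed molecules of the two sides at ωB97X-D/def2-TZVP//B3LYP-D3(BJ)/def2-SVP in the gas phase. The column closes with a reaction energy of -4.5 kcal/mol in electronic energy between the separate, relaxed molecules of the two sides at ωB97M-V/def2-TZVP//B3LYP-D3(BJ)/def2-SVP in the gas phase.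

Back to the barriers, on those geometries. What does the dispersion term do by itself? At B3LYP-D3(BJ)/def2-SVP, in electronic energy, the D3(BJ) dispersion term lowers the barrier, counted from the separated molecules, by 4.0 kcal/mol. We take the other levels in the order we wrote them. For the first of them, going from B3LYP-D3(BJ)/def2-SVP to M06-2X/6-31G(d)//B3LYP-D3(BJ)/def2-SVP, in electronic energy in the gas phase, raises the barrier, counted from the separated molecules, by 4.9 kcal/mol. For the next, going from B3LYP-D3(BJ)/def2-SVP to ωB97X-D/def2-TZVP//B3LYP-D3(BJ)/def2-SVP, in electronic energy in the gas phase, raises the barrier, counted from the separated molecules, by 7.8 kcal/mol. And for the entry at the end of the board, going from B3LYP-D3(BJ)/def2-SVP to ωB97M-V/def2-TZVP//B3LYP-D3(BJ)/def2-SVP, in electronic energy in the gas phase, raises the barrier, counted from the separated molecules, by 7.6 kcal/mol.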